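Given one diene, one aldehyde and four ways of joining them into a ring, what has to be known before the four can be ranked?

Begin with the partners: the diene `C/[CH:7]=[CH:4]/[CH:9]=[CH2:1]` and the aldehyde `N#Cc1cccc([CH:8]=[O:3])c1`. In the diene, C1 is the methylene end and C7 is the end that carries the methyl group. In the aldehyde, C8 is the carbonyl carbon, bonded to the ring that bears the cyano group, and O3 is the carbonyl oxygen.

Two diene ends and two carbonyl atoms can be paired in two ways. The meta pairing is `C/[CH:7]=[CH:4]/[CH:9]=[CH2:1].N#Cc1cccc([CH:8]=[O:3])c1>>C[C@@H:7]1[CH:4]=[CH:9][CH2:1][C@H:8](c2cccc(C#N)c2)[O:3]1`: C1-C8 forms and C7-O3 forms, and O3 ends up between C7 and C8 in the new ring. The ortho pairing is `C/[CH:7]=[CH:4]/[CH:9]=[CH2:1].N#Cc1cccc([CH:8]=[O:3])c1>>C[C@@H:7]1[CH:4]=[CH:9][CH2:1][O:3][C@H:8]1c1cccc(C#N)c1`: C7-C8 forms and C1-O3 forms, and C7 and C8 end up as neighbours. Each pairing then divides again by name, with the same bonds made. Endo meta leads to `C[C@@H:7]1[CH:4]=[CH:9][CH2:1][C@H:8](c2cccc(C#N)c2)[O:3]1` and exo meta to `C[C@@H:7]1[CH:4]=[CH:9][CH2:1][C@@H:8](c2cccc(C#N)c2)[O:3]1`. Exo ortho leads to `C[C@@H:7]1[CH:4]=[CH:9][CH2:1][O:3][C@H:8]1c1cccc(C#N)c1` and endo ortho to `C[C@@H:7]1[CH:4]=[CH:9][CH2:1][O:3][C@@H:8]1c1cccc(C#N)c1`. On every path C4-C9 rises to a double bond, C1-C9 and C4-C7 drop to single bonds, and C8-O3 drops to a single bond. At each transition state the reacting atoms form a ring of six atoms.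

Three questions stay open. How far have the two forming bonds come at each transition state? How high does each path stand? What differs among the four transition states?

Take progress, with one convention settled in advance: the charges are IAO charges and the bond orders are of Wiberg's kind, in the IAO basis, at B3LYP-D3(BJ)/def2-SVP. For the meta pairing, on average the two forming bonds stand at 43% of their change in bond order at the transition state of the endo meta path, and on average the two forming bonds stand at 43% of their change in bond order at the transition state of the exo meta path. For the ortho pairing, on average the two forming bonds stand at 44% of their change in bond order at the transition state of the exo ortho path, and on average the two forming bonds stand at 45% of their change in bond order at the transition state of the endo ortho path. Where does that place each saddle point on its path? In the calculation, the transition state is central in all four paths.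

Heights need their own convention: the setting, unless another is named: electronic energy, ωB97M-V/def2-TZVP//B3LYP-D3(BJ)/def2-SVP, the gas phase, with a barrier measured from the separated molecules. With that settled, the four paths can be ranked: in rising order of the barrier in electronic energy above the separated molecules at ωB97M-V/def2-TZVP//B3LYP-D3(BJ)/def2-SVP in the gas phase: the endo meta path, 20.5 kcal/mol; the exo meta path, 22.6 kcal/mol; the endo ortho path, 24.1 kcal/mol; the exo ortho path, 26.7 kcal/mol.

A sceptic now asks for the pairs, one change at a time. Keeping the meta pairing and changing endo to exo, the barrier in electronic energy above the separated molecules at ωB97M-V/def2-TZVP//B3LYP-D3(BJ)/def2-SVP in the gas phase of the endo meta path lies 2.1 kcal/mol below that of the exo meta path. Of this pair, the endo meta path is favoured over the exo meta path, of the paths computed. Keeping endo and changing the pairing, the barrier in electronic energy above the separated molecules at ωB97M-V/def2-TZVP//B3LYP-D3(BJ)/def2-SVP in the gas phase of the endo ortho path lies 3.6 kcal/mol above that of the endo meta path.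

What differs at the transition states? One measure is how evenly the two new bonds have come: in rising order of the synchronicity at the transition state: the endo meta path, 0.90, and the exo meta path, 0.90, about the same; the exo ortho path, 0.97, and the endo ortho path, 0.98, about the same. On the two ortho paths, C1-O3 and C7-C8 are about equally far along at the transition state of the exo ortho path, and C1-O3 and C7-C8 are about equally far along at the transition state of the endo ortho path.

Charge is the next thing to check, beginning with the diene ends. The endo meta path shows -0.29 e on C1 at the transition state of the endo meta path and 0.04 e on C7. The endo ortho path shows -0.11 e on C1 at the transition state of the endo ortho path and -0.12 e on C7. The carbonyl atoms come next, and for the oxygen the four paths stand side by side: in rising order of the charge on O3 at the transition state: the endo meta path, -0.46 e, and the exo meta path, -0.46 e, about the same; the endo ortho path, -0.43 e, and the exo ortho path, -0.42 e, about the same.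

Does the charge on O3 go along with the barrier here?

Among the four paths, in every pair that differs in both, the lower barrier in electronic energy above the separated molecules at ωB97M-V/def2-TZVP//B3LYP-D3(BJ)/def2-SVP in the gas phase goes with the more negative charge on O3 at the transition state; in two further pairs the barrier differs though that charge does not.

Now the reaction energies of the four ring closures. First comes a reaction energy on the endo meta path of -26.9 kcal/mol in electronic energy between the separate, relaxed molecules of the two sides at ωB97M-V/def2-TZVP//B3LYP-D3(BJ)/def2-SVP in the gas phase. Next comes a reaction energy on the exo meta path of -25.9 kcal/mol in electronic energy between the separate, relaxed molecules of the two sides at ωB97M-V/def2-TZVP//B3LYP-D3(BJ)/def2-SVP in the gas phase. The ortho pairing has a reaction energy on the exo ortho path of -24.5 kcal/mol in electronic energy between the separate, relaxed molecules of the two sides at ωB97M-V/def2-TZVP//B3LYP-D3(BJ)/def2-SVP in the gas phase. Beside it stands a reaction energy on the endo ortho path of -24.4 kcal/mol in electronic energy between the separate, relaxed molecules of the two sides at ωB97M-V/def2-TZVP//B3LYP-D3(BJ)/def2-SVP in the gas phase.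

Does the reaction energy go along with the barrier as well?

Among the four paths, in every pair that differs in both, the lower barrier in electronic energy above the separated molecules at ωB97M-V/def2-TZVP//B3LYP-D3(BJ)/def2-SVP in the gas phase goes with the lower reaction energy between the separate, relaxed molecules of the two sides; in two further pairs the barrier differs though the reaction energy does not.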